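Two bonds have to be broken in `O=[c:5]1[o:9][c:1](-c2ccc(-c3ncco3)cc2)[n:7][s:8]1>>O=[C:5]=[O:9].c1coc(-c2ccc([C:1]#[N+:7][S-:8])cc2)n1`, C1-O9 and S8-C5, and no bond forms between atoms that were apart. As drawn, from left to right, this step is a loss of carbon dioxide from a 1,3,4-oxathiazol-2-one to a nitrile sulfide. The reactant holds a five-membered ring whose atoms run in sequence C5, O9, C1, N7, S8, with S8 bonded back to C5. C5 is the carbonyl carbon of this ring: it bears an exocyclic oxygen, and its two ring neighbours are O9 and S8. O9 links C5 to C1. C1 is the ring carbon that carries the substituent, a benzene ring. At its para position, that benzene ring carries an oxazole ring, attached through the carbon between the oxazole oxygen and nitrogen. N7 stands between C1 and S8 and is bonded to each. The benzene and oxazole rings are drawn unchanged on both sides of the reaction. Breaking C1-O9 and S8-C5 opens the five-membered ring at two places and divides it into two molecules: C5 leaves with O9 and the exocyclic oxygen, while C1 keeps N7 and S8. In carbon dioxide, C5 bears two double bonds to oxygen, and C5-O9 is one of them. In the nitrile sulfide, C1-N7 is drawn as a triple bond, and the only other neighbour of C1 is the benzene ring. N7 carries a formal positive charge. S8, now terminal and bonded to N7 alone, carries a formal negative charge. The geometries come from B3LYP-D3(BJ)/def2-SVP; the barriers, electronic energies in the gas phase, count from the reactant at its lowest located minimum. The barrier of this step: 33.8 kcal/mol at B3LYP-D3(BJ)/def2-SVP; 33.2 kcal/mol at B3LYP-D3(BJ)/def2-TZVP; the move, -0.6 kcal/mol. Its class, 97 steps computed alike, has a median of -0.6 kcal/mol for that change, with eight of ten from -0.8 kcal/mol to -0.3 kcal/mol: this step lies inside that span. A next step of this class computed alike: its barrier at B3LYP-D3(BJ)/def2-SVP plus the class's median, give or take 0.3 kcal/mol, is what to expect at B3LYP-D3(BJ)/def2-TZVP: it held in eight of ten or more of these steps. Tried on this step: 33.2 kcal/mol expected, 33.2 kcal/mol found at B3LYP-D3(BJ)/def2-TZVP: off by 0.0 kcal/mol, inside the allowance. This step's barrier is better taken from ωB97M-V/def2-TZVP, which on the same geometries gives 41.7 kcal/mol.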